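Notes on this one, for later. The forecaster had the drawn structures, the bonds that change, the level, the medium and the question, and it saw no number of the calculation.

The step as drawn: `Br/[CH:2]=[CH:7]/[CH:9]=[CH2:4].CN(C)C(=O)C[CH:3]=[O:8]>>CN(C)C(=O)C[C@H:3]1[C@H:2](Br)[CH:7]=[CH:9][CH2:4][O:8]1`. The step drawn here, read from left to right, is a hetero-Diels-Alder reaction of a diene with a heterodienophile. Partner A is `[CH2:4]=[CH:9]/[CH:7]=[CH:2]/Br`, which bears C2, C4, C7 and C9, and partner B is `CN(C)C(=O)C[CH:3]=[O:8]`, which bears C3 and O8.

Reading the drawing: C2 carries the bromine and C4 is the methylene end of the diene. C3 is the aldehyde carbon and O8 is its oxygen, and a dimethylamide group sits one methylene away from C3. The new bonds are C2-C3 and C4-O8, and they close a six-membered ring that contains O8. In the drawn product, C7-C9 rises to a double bond, while C2-C7, C9-C4 and C3-O8 each drop to a single bond.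

Now the forecaster's line of thought. The forecaster reasoned that an aldehyde carbonyl with no acid and no electron-poor substituent on its carbon should react sluggishly with a simple diene. The bromine on C2 should lower the energy of the diene somewhat and should also make C2 less nucleophilic. The remote amide on the chain at C3 should offer no real electronic help. The forecaster reasoned from these points to one figure for the barrier.

The geometry came next. The forecaster pictured C2 attacking the electrophilic carbonyl carbon C3, and expected C2-C3 to be the shorter of the two forming bonds at the saddle point, with C4-O8 stretched well beyond it. Both distances should stay long compared with the final bonds and the carbonyl should have lengthened only partly, so the forecaster concluded that the transition state would be early.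

Now the calculation. What follows is electronic energy at B3LYP-D3(BJ)/def2-TZVP on geometries from B3LYP-D3(BJ)/def2-SVP in the gas phase, with each barrier counted from the separated molecules, wherever nothing else is named. The path runs in one stage. The path studied is the exo one, and its reacting atoms form a ring of six atoms at the transition state.

Start with the frontier orbitals of the separated partners. The gap from the HOMO of partner A to the LUMO of partner B at B3LYP-D3(BJ)/def2-SVP, 5.4 eV, and the gap from the HOMO of partner B to the LUMO of partner A at B3LYP-D3(BJ)/def2-SVP, 5.3 eV, are about the same.

Next, the split of the climb into distortion and interaction. The 27.2 kcal/mol of electronic energy to distort partner A, the 15.9 kcal/mol of electronic energy to distort partner B and the electronic interaction energy of -27.5 kcal/mol between them add up to the barrier of 15.6 kcal/mol in electronic energy above the separated molecules at B3LYP-D3(BJ)/def2-SVP in the gas phase.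

Then the height of the climb, compared across methods. Level after level on the same structures (the saddle point and the minima on both sides, from B3LYP-D3(BJ)/def2-SVP), the barrier in electronic energy above the separated molecules in the gas phase reads 15.6 kcal/mol at B3LYP-D3(BJ)/def2-SVP, 25.8 kcal/mol at B3LYP/6-31G(d), 18.0 kcal/mol at M06-2X/6-31G(d), 24.8 kcal/mol at ωB97X-D/def2-TZVP and 21.1 kcal/mol at B3LYP-D3(BJ)/def2-TZVP. The blind forecast of 24.0 kcal/mol for the barrier in electronic energy above the separated molecules at B3LYP-D3(BJ)/def2-TZVP//B3LYP-D3(BJ)/def2-SVP in the gas phase proved 2.9 kcal/mol too high.

Across the whole step, the calculation has a reaction energy of -21.4 kcal/mol at B3LYP-D3(BJ)/def2-TZVP//B3LYP-D3(BJ)/def2-SVP in the gas phase, in electronic energy, between the separate, relaxed molecules of the two sides.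

On to the geometry of the two new bonds. The optimised saddle point has C2-C3 at 2.08 Å at the transition state, on the way to C2-C3 at 1.55 Å at the product end of the path. The blind forecast of 2.05 Å for C2-C3 at the transition state proved 0.03 Å too short, which counts as a hit.

For the carbon-oxygen bond, the structure has C4-O8 at 2.00 Å, and the path ends with C4-O8 at 1.42 Å at the product end of the path. The blind forecast of 2.45 Å for C4-O8 at the transition state proved 0.45 Å too long.

Lengths are one measure, and electron counts are another. By bond order is meant the Wiberg bond order in the IAO basis, by charge the IAO charge, at B3LYP-D3(BJ)/def2-SVP. The forming bonds come out with a C2-C3 bond order of 0.45 at the transition state and a C4-O8 bond order of 0.38. Of the bonds already drawn, the saddle point has a C7-C9 bond order of 1.43 and a C2-C7 bond order of 1.40. Beside them stand a C9-C4 bond order of 1.44 and a C3-O8 bond order of 1.42.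

Charge is worth a look at the two atoms of the new carbon-oxygen bond. The calculation pairs -0.27 e on C4 at the reactant end of the path with -0.12 e on C4 at the transition state. For the oxygen, the pair is -0.38 e on O8 at the reactant end of the path and -0.45 e on O8 at the transition state.

Last question: how far along the path is this structure? Bond by bond, C2-C3 has covered 46% of the way to its product bond order, and C4-O8 has covered 39% of the way to its product bond order. The two forming bonds have made 43% of their change in bond order on average, and the structure has a synchronicity of 0.92 at the transition state. On its position along the path, the blind forecast that the transition state would be early does not hold: the transition state is central. On the same geometries the more reliable ωB97M-V/def2-TZVP gives this step a barrier of 22.2 kcal/mol and a reaction energy of -28.9 kcal/mol.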